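Start with the groups you can read off the drawing: `CC(C)C[C@@H:5]([C:8]#[CH:7])[O:2][CH:4]=[CH2:6]>>CC(C)C[CH:5]=[C:8]=[CH:7][CH2:6][CH:4]=[O:2]`. What does C5 carry on the left? Four different things: a hydrogen, an isobutyl chain, the ethynyl group C8-C7 and the ether oxygen O2, so C5 is a stereocentre as drawn. O2 links C5 to a vinyl group, with C4 as the carbon on oxygen and C6 as its methylene end. The step drawn here, read from left to right, is a propargyl Claisen-type [3,3]-sigmatropic rearrangement to an allene.

Which bonds change? Six of them, and you can name each one from the labels. One bond forms: C6-C7 joins the methylene end of the vinyl group to the terminal alkyne carbon, which bears one hydrogen. One bond breaks: O2-C5, the carbon-oxygen bond at the stereocentre. The other four keep their atoms and change their order. C4-O2 rises to a double bond, and C6-C4 drops to a single bond, so C4 is now an aldehyde carbon with its own hydrogen and C6 is a methylene group between C4 and C7. C5-C8 rises to a double bond, and the triple bond C8-C7 drops to a double bond, so C8 is the central carbon of the allene, C5 holds the isobutyl chain and C7 holds C6. What shape do the reacting atoms take at the saddle point? They form a ring of six atoms: C5, O2, C4, C6, C7 and C8. Of these atoms, C5 alone bears a carbon group outside that ring.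

Geometries from B3LYP-D3(BJ)/def2-SVP; on them electronic energies in the gas phase, barriers from the reactant at its lowest located minimum. From B3LYP/def2-SVP to B3LYP-D3(BJ)/def2-SVP this step's barrier goes from 29.2 kcal/mol to 28.0 kcal/mol: by -1.2 kcal/mol. Over 112 steps of the class, computed alike, that change has a median of -2.3 kcal/mol; its middle eight tenths run from -3.9 kcal/mol to -1.1 kcal/mol: this step lies inside that span. Add the class's median to a barrier at B3LYP/def2-SVP: in eight of ten or more of these steps the sum lay within 1.6 kcal/mol of the barrier at B3LYP-D3(BJ)/def2-SVP; on a next step of the class allow for as much. This step's own sum, 26.9 kcal/mol, misses its barrier at B3LYP-D3(BJ)/def2-SVP by 1.1 kcal/mol: within the allowance; without the median added the miss is 1.2 kcal/mol; this step is itself among the 112 steps counted.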